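`COC(=O)O[C:7](/[CH:9]=[CH:3]\[CH:2]=[CH2:6])=[CH2:1]`

A methyl carbonate group sits on C7 through its single-bonded oxygen, C7 also bears the methylene end C1, and the other end of the chain is a second methylene end, C6: `COC(=O)O[C:7](/[CH:9]=[CH:3]\[CH:2]=[CH2:6])=[CH2:1]>>COC(=O)O[C:7]1=[CH:9][CH:3]=[CH:2][CH2:6][CH2:1]1`.

The step drawn here, read from left to right, is a 6 pi electrocyclic ring closure.

The reactant is an open-chain triene. Its three carbon-carbon double bonds, C7-C1, C3-C9 and C6-C2, stand in a row, joined by the single bonds C9-C7 and C2-C3. The central double bond, C3-C9, is drawn cis, with C7 and C2 on the same side of it. C9, C3 and C2 each carry one hydrogen and no other substituent, and C1 and C6 each carry two hydrogens. C7 holds no hydrogen and is the one substituted carbon of the chain. The oxygen on C7 leads to a carbonyl carbon, which also bears a methoxy group.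

One bond forms: C6-C1 is the new bond, and it joins the two ends of the triene. C7-C1 drops to a single bond, C3-C9 drops to a single bond, and C6-C2 drops to a single bond. C9-C7 rises to a double bond, and C2-C3 rises to a double bond. No bond of the carbonate group changes, and its oxygen stays on C7. What is new in the product is a six-membered carbocycle, in which C1 and C6 are adjacent methylene carbons and C7 is a ring alkene carbon bearing the carbonate oxygen.

Both barriers are electronic energies in the gas phase, counted from the reactant at its lowest located minimum, on geometries from B3LYP-D3(BJ)/def2-SVP.

27.0 kcal/mol at B3LYP-D3(BJ)/def2-SVP, 27.3 kcal/mol at B3LYP-D3(BJ)/def2-TZVP: this step's barrier moves by +0.3 kcal/mol between the two.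

Of its class 171 steps are computed alike: for them that move has a median of +0.6 kcal/mol, and eight of ten lie between +0.1 kcal/mol and +1.0 kcal/mol: this step lies inside that span.

In eight of ten or more of these steps the class's median, added to the barrier at B3LYP-D3(BJ)/def2-SVP, gave the barrier at B3LYP-D3(BJ)/def2-TZVP to within 0.5 kcal/mol: on a next step of the class computed alike allow for that much.

Tried on this step: 27.6 kcal/mol expected, 27.3 kcal/mol found at B3LYP-D3(BJ)/def2-TZVP: off by 0.3 kcal/mol, inside the allowance.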